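Start with what is drawn in `OC/[CH:5]=[CH:1]/[CH2:9][O:2][C:8](C(F)(F)F)=[NH:3]`. The allylic methylene C9 carries the oxygen O2, and O2 is bound to the imidate carbon C8, which also bears a trifluoromethyl group and the doubly bonded nitrogen N3 with its one hydrogen. At the other end of the alkene, C5 carries a hydroxymethyl group. In the product `OC[C@@H:5]([NH:3][C:8](C(F)(F)F)=[O:2])[CH:1]=[CH2:9]` the nitrogen sits on C5, C8 has become an amide carbonyl, and the alkene is terminal. The bond N3-C5 forms and O2-C9 breaks. C8-O2 rises to a double bond and so does C9-C1, while N3-C8 drops to a single bond, as does C1-C5. At the saddle point the reacting atoms make a ring of six in a chair shape.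

How high is the climb to that chair, and which number does one quote for it? A convention has to be fixed for this: unless something else is named, an energy here is an electronic energy at ωB97M-V/def2-TZVP on geometries from B3LYP-D3(BJ)/def2-SVP in the gas phase, and a barrier is counted from the minimum at the reactant end of the path. On that footing the calculation finds a barrier in electronic energy above the minimum at the reactant end of the path at ωB97M-V/def2-TZVP//B3LYP-D3(BJ)/def2-SVP in the gas phase that comes to 34.5 kcal/mol.

Next the kind of energy is changed, one correction at a time. With the vibrational ground level included, the same saddle point shows a barrier in electronic energy with zero-point energy above the minimum at the reactant end of the path at ωB97M-V/def2-TZVP//B3LYP-D3(BJ)/def2-SVP in the gas phase that comes to 33.3 kcal/mol. The enthalpy of activation is the heat content of the saddle point minus that of the starting minimum, thermal terms included. Here it appears as a barrier in enthalpy above the minimum at the reactant end of the path at ωB97M-V/def2-TZVP//B3LYP-D3(BJ)/def2-SVP in the gas phase that comes to 32.8 kcal/mol. The next kind is a barrier in free energy (harmonic, 1 atm) above the minimum at the reactant end of the path at ωB97M-V/def2-TZVP//B3LYP-D3(BJ)/def2-SVP in the gas phase that comes to 35.0 kcal/mol. Treating the soft vibrations differently, one obtains a barrier in free energy (low modes after Grimme, 1 atm) above the minimum at the reactant end of the path at ωB97M-V/def2-TZVP//B3LYP-D3(BJ)/def2-SVP in the gas phase that comes to 34.3 kcal/mol. At the other standard state the harmonic value is a barrier in free energy (harmonic, 1 M) above the minimum at the reactant end of the path at ωB97M-V/def2-TZVP//B3LYP-D3(BJ)/def2-SVP in the gas phase that comes to 35.0 kcal/mol.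

What do other methods make of the same geometries? Keeping the structures of the saddle point and of the minima on both sides as B3LYP-D3(BJ)/def2-SVP gave them, the barrier in electronic energy above the minimum at the reactant end of the path in the gas phase is 28.1 kcal/mol at B3LYP-D3(BJ)/def2-SVP, 28.7 kcal/mol at B3LYP-D3(BJ)/def2-TZVP, 36.6 kcal/mol at M06-2X/def2-TZVP and 34.5 kcal/mol at ωB97M-V/def2-TZVP. As for the basis set alone, set against B3LYP-D3(BJ)/def2-SVP, B3LYP-D3(BJ)/def2-TZVP//B3LYP-D3(BJ)/def2-SVP moves the barrier, counted from the minimum at the reactant end of the path, by 0.6 kcal/mol, which counts as about the same, both in electronic energy in the gas phase. For the other functional, set against B3LYP-D3(BJ)/def2-SVP, M06-2X/def2-TZVP//B3LYP-D3(BJ)/def2-SVP raises the barrier, counted from the minimum at the reactant end of the path, by 8.5 kcal/mol, both in electronic energy in the gas phase.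

Last comes the surrounding medium. In the weakly polar case, going from the gas phase to the SMD (solvation model based on density) continuum model of toluene at B3LYP-D3(BJ)/def2-SVP, in electronic energy, moves the barrier, counted from the minimum at the reactant end of the path, by 0.9 kcal/mol, which counts as about the same. In the polar case, going from the gas phase to the SMD (solvation model based on density) continuum model of acetonitrile at B3LYP-D3(BJ)/def2-SVP, in electronic energy, lowers the barrier, counted from the minimum at the reactant end of the path, by 1.8 kcal/mol.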